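`CC(C)/[CH:3]=[S+:7]/[O-:2].C[C:9](C1CC1)=[CH2:8]>>CC(C)[C@@H:3]1[S:7][O:2][CH2:8][C@@:9]1(C)C1CC1`

`CC(C)/[CH:3]=[S+:7]/[O-:2].COC[C:9](C)=[CH2:8]>>COC[C@:9]1(C)[C@@H:3](C(C)C)[S:7][O:2][CH2:8]1`

The pair shown is made of two reactions of a single class: from left to right as drawn, a 1,3-dipolar cycloaddition of a sulfine (a thiocarbonyl oxide) to an alkene each time.

The single change between the two structures is the group on C9: the cyclopropyl member carries a cyclopropyl group there, the methoxymethyl member a methoxymethyl group. The left-hand side of each reaction holds two separate molecules, the same sulfine in both members and an alkene. The sulfine has an isopropyl group on C3, a double bond between C3 and S7, a positive formal charge on S7 and a negative one on O2. The alkene has its double bond between C9 and the methylene end C8, and C9 also bears a methyl group. The right-hand side holds one molecule, with a ring of five atoms in the sequence C3, S7, O2, C8, C9. Two bonds form, C3-C9 and O2-C8. C3-S7 drops to a single bond. C9-C8 drops to a single bond. The right-hand side carries no formal charges, and C3 and C9 are drawn there as stereocentres. The changed group sits directly on C9, an atom whose bonds change: on an alkene carbon on the left-hand side, on a ring carbon next to C3 and C8 on the right-hand side. In the methoxymethyl member, one carbon separates the group's oxygen from C9.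

The same structures, optimised at B3LYP-D3(BJ)/def2-SVP, are used for both kinds of energy, and the harmonic frequencies come from that level; a reaction energy is, for both members, the difference between the separate, relaxed molecules of the two sides, left-hand side subtracted from right-hand side; neither the level nor the medium changes: each number is a reaction energy at B3LYP-D3(BJ)/def2-SVP in the gas phase; reaction energies are ranked with their signs, the more negative being the lower, and not ranked at 1.0 kcal/mol or less apart; each free energy is that of ideal gases at 1 atm and 298.15 K; both reactions join two molecules into one; the entropy lost with the free motion of two molecules enters only the free energy, with a plus sign. In electronic energy the reaction energy of the cyclopropyl member is -40.1 kcal/mol and that of the methoxymethyl member -43.0 kcal/mol; the difference comes to 2.9 kcal/mol, and the lower value belongs to the methoxymethyl member. In free energy, -20.2 kcal/mol is computed as the reaction energy of the cyclopropyl member, -22.9 kcal/mol as that of the methoxymethyl member; the difference comes to 2.7 kcal/mol, and the lower value belongs to the methoxymethyl member. Run the methoxymethyl member's reaction forwards and the cyclopropyl member's backwards, on paper: the energy of that exchange is the methoxymethyl member's reaction energy less the cyclopropyl member's. The step from electronic energy to free energy changes the reaction energy of the cyclopropyl member by +19.9 kcal/mol and that of the methoxymethyl member by +20.1 kcal/mol; the difference between the two changes by 0.2 kcal/mol, from -2.9 kcal/mol to -2.7 kcal/mol. For this class the count runs over 480 pairs, which draw on 376 reactions: a reaction energy shifts by 18.6 kcal/mol in the median, a difference by 0.5 kcal/mol (sizes only); eight in ten differences change by 1.0 kcal/mol at most; of 374 pairs with a lower member in electronic energy, that member is still the lower in free energy in 337, the other one in none, and the call is too close in 37; that count includes this pair. If the pair is a new one of this class, estimate the difference in free energy by the one in electronic energy; eight times out of ten the two lie within 1.0 kcal/mol; of the 374 ranked pairs the ranking survives in 337; for a single reaction energy the median shift is 18.6 kcal/mol, two times the difference's 0.5 kcal/mol or more; what is measured is the change of the kind of energy, not the error of the harmonic treatment. Carried over unchanged, this pair's difference would be off by 0.2 kcal/mol, within the 1.0 kcal/mol allowed; and the methoxymethyl member keeps the lower reaction energy from electronic energy to free energy.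

How often such an estimate holds was counted on some computed cases of the class; for further cases it may hold less often.

A basis as small as def2-SVP describes oxidised sulfur poorly. With the geometries unchanged, a better level, ωB97M-V/def2-TZVP, gives electronic reaction energies of -32.1 kcal/mol for the cyclopropyl member and -33.7 kcal/mol for the methoxymethyl member.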